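The ring of `Br[c:3]1[cH:4][cH:7]o[cH:9]1` carries one bromine, on C3. C7 and C9 each bear one hydrogen and are both bonded to the ring oxygen; C9 is bonded to the bromine-bearing C3, and C7 to C4. In `COC(=O)[C:1](Br)=[CH2:5]` the carbon C1 carries a bromine and the ester group, and C5 is a bare methylene end. Two new bonds must form, one at C7 and one at C9. C1-C5 drops to a single bond, C4-C3 rises to a double bond, and C7-C4 and C3-C9 drop to single bonds. The fork lies in the pairing. The meta pairing joins C7 to C5 and C9 to C1; the para pairing joins C7 to C1 and C9 to C5. Each pairing comes in an exo and an endo form, and the four paths are exo meta, exo para, endo meta and endo para.

The forecaster reasoned that the bromine on C3 would enlarge the orbital coefficient at C9 and that C5 would carry the larger coefficient of the alkene. Matching large with large should favour the para pairing, C9 with C5 and C7 with C1. The forecaster judged that the doubly substituted C1 would also sit best at C7, the end remote from the ring bromine. The meta pairing was thought to put the quaternary centre next to C3 and to invert the orbital match. The forecaster expected that both meta paths would lie above both para paths. Overlap of the ester carbonyl with the inner ring carbons should favour endo over exo in each pairing. The forecaster reasoned that the endo approach would also leave the bromine of C1 in the exo position. That margin was expected to be smaller than the gap between the pairings.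

Unless something else is named, an energy here is an electronic energy at ωB97M-V/def2-TZVP on geometries from B3LYP-D3(BJ)/def2-SVP in the gas phase, and a barrier is counted from the separated molecules. On the four barriers, the blind forecast that the barriers would rise in the order the endo para path, the exo para path, the endo meta path and the exo meta path holds as far as the calculation tells them apart: in rising order of the barrier in electronic energy above the separated molecules at ωB97M-V/def2-TZVP//B3LYP-D3(BJ)/def2-SVP in the gas phase: the endo para path, 16.4 kcal/mol, and the endo meta path, 17.1 kcal/mol, and the exo para path, 17.2 kcal/mol, about the same; the exo meta path, 18.9 kcal/mol.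

Taking the two endo paths side by side, the barrier in electronic energy above the separated molecules at ωB97M-V/def2-TZVP//B3LYP-D3(BJ)/def2-SVP in the gas phase of the endo meta path and that of the endo para path lie 0.7 kcal/mol apart, which counts as about the same. The endo para path and the endo meta path lie too close to name a winner. Within the para pairing, the barrier in electronic energy above the separated molecules at ωB97M-V/def2-TZVP//B3LYP-D3(BJ)/def2-SVP in the gas phase of the exo para path and that of the endo para path lie 0.8 kcal/mol apart, which counts as about the same. Between the paths of opposite pairing and opposite name, the barrier in electronic energy above the separated molecules at ωB97M-V/def2-TZVP//B3LYP-D3(BJ)/def2-SVP in the gas phase of the endo para path lies 2.5 kcal/mol below that of the exo meta path.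

All four transition states hold the reacting atoms in a ring of six atoms, and the two new bonds can be compared within each. By bond order is meant the Wiberg bond order in the IAO basis, by charge the IAO charge, at B3LYP-D3(BJ)/def2-SVP. The transition state is central in all four paths. The exo meta path joins the alkene to the ring through C7-C5 and C9-C1. C7-C5 at the transition state of the exo meta path, 1.87 Å, is shorter than C9-C1, 2.53 Å, and at the transition state of the exo meta path, C9-C1 is less advanced than C7-C5. The exo para path has C9-C5 and C7-C1 as its new bonds. C9-C5 at the transition state of the exo para path, 1.87 Å, is shorter than C7-C1, 2.55 Å, and at the transition state of the exo para path, C9-C5 is further along than C7-C1. Next comes the endo form of the meta pairing: C7-C5 at the transition state of the endo meta path, 1.91 Å, is shorter than C9-C1, 2.45 Å, and at the transition state of the endo meta path, C7-C5 is further along than C9-C1. The endo form of the para pairing completes the set: C7-C1 at the transition state of the endo para path, 2.51 Å, is longer than C9-C5, 1.89 Å, and at the transition state of the endo para path, C7-C1 is less advanced than C9-C5.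

At the alkene carbons the calculation places C5 with a charge of -0.25 e at the transition state of the exo meta path and C1 with a charge of -0.17 e. Beside them stand C5 with a charge of -0.25 e at the transition state of the endo meta path and C1 with a charge of -0.16 e.

Each path ends in a ring system bridged by oxygen. The product `COC(=O)[C@]1(Br)C[C@H]2C=C(Br)[C@@H]1O2` has a reaction energy on the exo meta path of -17.0 kcal/mol in electronic energy between the separate, relaxed molecules of the two sides at ωB97M-V/def2-TZVP//B3LYP-D3(BJ)/def2-SVP in the gas phase. Its para counterpart `COC(=O)[C@]1(Br)C[C@@H]2O[C@H]1C=C2Br` comes with a reaction energy on the exo para path of -18.0 kcal/mol in electronic energy between the separate, relaxed molecules of the two sides at ωB97M-V/def2-TZVP//B3LYP-D3(BJ)/def2-SVP in the gas phase. The product `COC(=O)[C@@]1(Br)C[C@H]2C=C(Br)[C@@H]1O2` has a reaction energy on the endo meta path of -17.8 kcal/mol in electronic energy between the separate, relaxed molecules of the two sides at ωB97M-V/def2-TZVP//B3LYP-D3(BJ)/def2-SVP in the gas phase. For `COC(=O)[C@]1(Br)C[C@H]2O[C@@H]1C=C2Br` the calculation arrives at a reaction energy on the endo para path of -18.2 kcal/mol in electronic energy between the separate, relaxed molecules of the two sides at ωB97M-V/def2-TZVP//B3LYP-D3(BJ)/def2-SVP in the gas phase.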